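`C=C[C:4]#[N+:1][O-:3].C[C:5](C)=[CH:9]Cl`

Student: When someone quotes the barrier of this cycloaddition, which number do they mean?

Tutor: Let us start with what has to happen. Two bonds form: C4-C9 forms between the carbon of `C=C[C:4]#[N+:1][O-:3]` and the chlorine-bearing carbon of `C[C:5](C)=[CH:9]Cl`, and O3-C5 forms between the oxygen and the carbon that carries the two methyl groups. Inside the partners, C4-N1 drops to a double bond and C9-C5 drops to a single bond. The product `C=C[C:4]1=[N:1][O:3][C:5](C)(C)[C@H:9]1Cl` holds a ring made of C4, N1, O3, C5 and C9, with the vinyl group still attached to C4. At the saddle point the reacting atoms form a ring of five atoms.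

All of that can be read from the drawings. What the drawings leave open is the height of the climb. From which starting point is it counted? How does the answer depend on the level of theory that is applied to the same geometries? How does a surrounding medium move it?

Before any energy we need a convention: the level is ωB97M-V/def2-TZVP//B3LYP-D3(BJ)/def2-SVP in the gas phase and the energies are given in electronic energy, unless something else is named; a barrier is counted from the separated molecules. Under that convention the saddle point shows a barrier of 15.5 kcal/mol in electronic energy above the separated molecules at ωB97M-V/def2-TZVP//B3LYP-D3(BJ)/def2-SVP in the gas phase.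

Now the starting point. Which other zero is there for two molecules that meet on their way? The calculation also finds a barrier of 21.1 kcal/mol in electronic energy above the complex of the two partners at ωB97M-V/def2-TZVP//B3LYP-D3(BJ)/def2-SVP in the gas phase. Both values describe one and the same structure.

Next, the level of theory. Keep every geometry as it is and only evaluate the energy again. Set side by side, the barrier in electronic energy above the separated molecules in the gas phase, always with the saddle point and the minima on both sides as optimised at B3LYP-D3(BJ)/def2-SVP, comes to 10.6 kcal/mol at B3LYP-D3(BJ)/def2-SVP, 14.8 kcal/mol at M06-2X/6-31G(d), 11.3 kcal/mol at PBE0-D3(BJ)/def2-SVP, 14.3 kcal/mol at PBE0-D3(BJ)/def2-TZVP and 15.5 kcal/mol at ωB97M-V/def2-TZVP. Against the level of the geometries themselves, going from B3LYP-D3(BJ)/def2-SVP to M06-2X/6-31G(d)//B3LYP-D3(BJ)/def2-SVP, in electronic energy in the gas phase, raises the barrier, counted from the separated molecules, by 4.2 kcal/mol. With another functional in the same basis, going from B3LYP-D3(BJ)/def2-SVP to PBE0-D3(BJ)/def2-SVP//B3LYP-D3(BJ)/def2-SVP, in electronic energy in the gas phase, moves the barrier, counted from the separated molecules, by 0.8 kcal/mol, which counts as about the same. In the triple-zeta basis, going from B3LYP-D3(BJ)/def2-SVP to PBE0-D3(BJ)/def2-TZVP//B3LYP-D3(BJ)/def2-SVP, in electronic energy in the gas phase, raises the barrier, counted from the separated molecules, by 3.7 kcal/mol.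

Finally, the medium. For acetonitrile, going from the gas phase to a conductor-like polarizable continuum model of acetonitrile at B3LYP-D3(BJ)/def2-SVP, in electronic energy, raises the barrier, counted from the separated molecules, by 1.8 kcal/mol, and going from the gas phase to the SMD (solvation model based on density) continuum model of acetonitrile at B3LYP-D3(BJ)/def2-SVP, in electronic energy, raises the barrier, counted from the separated molecules, by 1.7 kcal/mol. For toluene, going from the gas phase to a conductor-like polarizable continuum model of toluene at B3LYP-D3(BJ)/def2-SVP, in electronic energy, moves the barrier, counted from the separated molecules, by 0.9 kcal/mol, which counts as about the same, while going from the gas phase to the SMD (solvation model based on density) continuum model of toluene at B3LYP-D3(BJ)/def2-SVP, in electronic energy, raises the barrier, counted from the separated molecules, by 1.7 kcal/mol.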